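Let us begin with what the forecaster could see, and what it could not. It had the two reactants, `C[C:9](C)=[CH2:4]` and `[H]/N=[C:1](/C)[NH2:2]`, the product `[H]/N=[C:1](/C)[CH2:4][C:9](C)(C)[NH2:2]`, and the list of bonds that change. It had no geometry of the saddle point and no energy.

We can read the drawings ourselves. In the amidine, C1 carries a methyl group, a doubly bonded imine nitrogen and the amino nitrogen N2. In the alkene, C9 bears two methyl groups and C4 is the methylene end. In the product C1-C4 is a new bond, N2-C9 is a new bond, and C1-N2 is lost. C9-C4 drops to a single bond. C1, N2, C9 and C4 are the four reacting atoms, so the transition state holds a ring of four atoms.

Now the forecast. The forecaster reasoned that the imine group makes C1 electrophilic and that C4 would attack it as the nucleophilic end of the alkene. It expected the carbon-carbon contact to be the more developed one, with N2 only beginning to approach C9. The forecaster thought that the two methyl groups on C9 would stabilise positive charge growing there. So it guessed a clearly longer distance for the nitrogen-carbon contact than for the carbon-carbon contact. On the barrier, the forecaster argued that a carbon-nitrogen bond with partial double-bond character and the alkene pi bond would both have to be disrupted in one four-atom ring with little orbital help, so the climb should be high. The forecaster judged that the overall energy change would be roughly neutral to slightly favourable, so it expected a central transition state.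

Next to that we put the calculation, geometry first. At the saddle point it gives C1-C4 at 1.83 Å and N2-C9 at 1.97 Å and C1-N2 at 1.56 Å at the transition state. Before we talk about bond orders, a convention: bond orders are Wiberg bond orders in the IAO basis and charges are IAO charges, at B3LYP-D3(BJ)/def2-SVP on the data set's geometries. The calculation then gives C1-C4 with a bond order of 0.59 at the transition state, N2-C9 with a bond order of 0.44 and C1-N2 with a bond order of 0.82. The alkene bond appears as C9-C4 with a bond order of 1.19. On how far each bond has come: C1-C4 has made 59% of its change in bond order, and N2-C9 has made 44% of its change in bond order. For the breaking bond, C1-N2 has made 30% of its change in bond order. For the overall position, on average the three forming and breaking bonds stand at 44% of their change in bond order. The charges the calculation puts on the ring are 0.27 e on C1, -0.45 e on N2 and 0.18 e on C9. The methylene carbon carries -0.38 e on C4.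

How high is all this? For the energies we fix one convention: energies are given in electronic energy at B3LYP-D3/TZVP in the gas phase, unless something else is named, and a barrier is counted from the separate reactants, each as the data set optimised it on its own. The energies are the RGD1 data set's own, at B3LYP-D3/TZVP; the set assigned the saddle point to this reaction with a trained classifier and reports no path followed from it at a DFT level; bond orders and charges are ours, at B3LYP-D3(BJ)/def2-SVP on the data set's geometries. For the forward step the calculation gives a barrier of 62.4 kcal/mol in electronic energy at B3LYP-D3/TZVP in the gas phase (above the separate reactants, each as the data set optimised it on its own). For the balance between the two sides it gives a -9.5 kcal/mol reaction energy in electronic energy at B3LYP-D3/TZVP in the gas phase (between the molecules of the two sides, each as the data set optimised it on its own). For the way back it gives a 71.9 kcal/mol reverse barrier in electronic energy at B3LYP-D3/TZVP in the gas phase (above the product as the data set optimised it on its own).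

Now we go through the items one by one. On the carbon-carbon distance: the blind forecast of 2.15 Å for C1-C4 at the transition state is 0.32 Å longer than the calculated value. On the nitrogen-carbon distance: the forecast of 2.50 Å for N2-C9 is 0.53 Å longer than the calculated value. On the position of the saddle point: the blind forecast that the transition state would be central holds: this is a central transition state. On the height: the blind forecast of 52.0 kcal/mol for the barrier in electronic energy at B3LYP-D3/TZVP in the gas phase (above the separate reactants, each as the data set optimised it on its own) lies 10.4 kcal/mol under the calculated value.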